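Look at the bonds in this reaction: `c1c(Cn2nnc3c(N/N=C(/c4c(O)cccc4)C)nc(nc32)SC[C:8]#[CH:1])cccc1.C1C([N:4]=[N+:6]=[N-:5])CCCC1>>C(c1ccccc1)n1nnc2c(nc(nc21)SC[c:8]1[n:5][n:6][n:4]([cH:1]1)C1CCCCC1)N/N=C(/c1ccccc1O)C`. You have to make C1-N4 and C8-N5, and you have to break none: C1-C8, N4-N6 and N6-N5 all stand in the product as ring bonds. This is a cycloaddition of an azide to a terminal alkyne that gives the 1,4-triazole. The product carries a five-membered ring. What sits on the reacting atoms? C1 carries only a hydrogen, and C8 carries the methylene group that ties the alkyne to sulfur and on to the fused ring system. N4 carries the cyclohexyl group, N6 is the central nitrogen of the azide, and N5 is the terminal one, with nothing else on it. Behind coordinates and energies stands a neural network potential, OrbMol v2. The potential was built to copy ωB97M-V with def2-TZVPD. A small network taught on related steps at the potential's target DFT level corrected both geometries and energies.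

Now go to the transition state. Which of the new bonds is the shorter there? In the calculation, C1-N4 at the transition state, 2.08 Å, is shorter than C8-N5, 2.14 Å. And in the ring of the product? There you have C1-N4 of length 1.35 Å at the path's end and C8-N5 at 1.36 Å at the path's end.

Lengths are one measure; here is a second: Wiberg bond orders and charges come from GFN2-xTB. At the saddle point the new bonds appear as C1-N4 with a bond order of 0.31 in the transition structure and C8-N5 with a bond order of 0.28. And the bonds inside the two partners? There you find C1-C8 with a bond order of 2.53, N4-N6 with a bond order of 1.43 and N6-N5 with a bond order of 2.11.

How high is the climb? For the energies, gas-phase electronic energy is meant, measured from the complex of both partners. For this step you get an activation barrier of 29.8 kcal/mol. And where does the step come out? The computation returns a reaction energy of -65.7 kcal/mol between the two end minima. Just one starting arrangement and conformer of the partners was followed.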